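The forecaster could see the drawn structures and which bonds change, and it could see no number from any calculation. The reaction as drawn is `n12cc(-c3ccc(cc3)F)nc2s[c:7]([Cl:8])c1.c1[n-:5]ccc1>>c1n2c[c:7](sc2nc1-c1ccc(cc1)F)-[n:5]1cccc1.[Cl-:8]`. C7 bears the chlorine and is bonded to the ring sulfur, and N5 of the pyrrolide carries the formal negative charge. In the product, N5 is bonded to C7 and the chlorine stands apart as chloride. What happens here is an attack of an anionic nucleophile at a halogen-bearing aromatic carbon.

The forecaster reasoned that the ring carried no strongly withdrawing group and would offer C7 only slight help. The forecaster thought that the ring sulfur might accept some charge. It also judged that the bridgehead nitrogen would make the ring slightly deficient in electrons, but that charge pushed onto the adjacent carbon would not spread well. The fluorophenyl group was thought to be too remote to matter. The forecaster reasoned that the pyrrolide would be a weak nucleophile because its charge was spread around its ring. The forecaster assumed that the attraction between the partners would not help, since the barrier would be counted from partners that had already drawn together. The forecaster concluded that these points should make for a real barrier, even with a favourable exchange of a carbon-chlorine bond for a carbon-nitrogen bond. For the transition state, the forecaster reasoned that a poorly activated ring would need considerable reorganisation of its bonds. It expected C7-N5 to be formed but long there and C7-Cl8 to be clearly stretched, since the forecaster pictured the loss of chloride as coupled to the attack.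

The computed energies and geometries can now be set beside this reasoning. The source of both energies and geometries is a neural network potential, OrbMol v2. The measure is gas-phase electronic energy, from the two partners' complex, unless noted. For this step the computation shows a 26.6 kcal/mol barrier. The blind forecast of 27.0 kcal/mol for the barrier lies 0.4 kcal/mol over the calculated value. The overall exchange of the two bonds comes to a -33.9 kcal/mol reaction energy from start to end of the path, with the products still together as one complex. One starting conformer lies behind the barrier.

The geometries remain to be examined, picture by picture. GFN2-xTB supplied charges and Wiberg bond orders. On the reactant side, the computed structure has a C7-Cl8 distance of 1.72 Å at the path's reactant end. On the product side stands C7-N5 at 1.40 Å at the path's product end. The saddle point shows C7-N5 with a bond order of 0.33 in the transition structure and C7-Cl8 with a bond order of 0.95. On the nitrogen side, the same structure has C7-N5 of length 2.03 Å at the saddle. The guess of 1.85 Å for C7-N5 is 0.18 Å shorter than the calculated value. On the chlorine side, it has a C7-Cl8 distance of 1.75 Å at the saddle. The guess of 2.15 Å for C7-Cl8 is 0.40 Å longer than the calculated value. The potential aims to copy ωB97M-V in def2-TZVPD. A correction fitted to DFT on related steps lowered the energy of the saddle point by three tenths of a kcal/mol.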